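The forecaster saw two drawn molecules, the list of bonds that change, and the question; no energy, no optimised geometry and no bond order lay before it. The reaction is `C/[N:8]=[O+:5]/[N-:9]C.C[NH:1]C>>C[NH:8][O:5][N:9](C)[N:1](C)C`, and partner A is `C/[N:8]=[O+:5]/[N-:9]C`, which bears O5, N8 and N9, and partner B is `C[NH:1]C`, which bears N1 and H1. In the drawn structures O5 bridges N8 and N9 and bears the formal positive charge, while N9 bears the formal negative one. Each of the two nitrogens next to O5 bears one methyl group, and N1 bears two. On going to `C[NH:8][O:5][N:9](C)[N:1](C)C`, N9-N1 forms, N8-H1 forms and N1-H1 breaks.

The forecaster reasoned that the amine nitrogen would bind to N9 while its hydrogen moved over to N8. It reasoned that the double bond of the charged molecule could be drawn on either side of the oxygen, so that N9 could accept the amine and N8 could accept the proton. The forecaster pictured a cyclic array of N1, H1, N8, O5 and N9 in which both events could go on side by side. As to the barrier, the forecaster thought that the methyl groups next to the oxygen would make the accepting site a weaker acceptor. It also expected a bond between two nitrogen atoms to be slower to form than one between carbon and nitrogen. From these considerations the forecaster concluded on a value for the barrier. For the geometry, the forecaster assumed that the proton would be shared between two nitrogens alike in basicity. It expected the old bond to hydrogen to be stretched already and the new one to be long still. The forecaster judged that such a balance of making and breaking would place the transition state midway, and its committed word for it was central.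

The calculation locates one saddle point for the step, and the path has a single stage. It is marked by a single imaginary frequency of 980i cm-1. Within that mode the motion belongs to the hydrogen: N8-H1 makes up 59% of the stretching of the three forming and breaking bonds in the imaginary mode, N1-H1 makes up 40% of the stretching of the three forming and breaking bonds in the imaginary mode, and N9-N1 makes up 2% of the stretching of the three forming and breaking bonds in the imaginary mode.

The geometry comes next, taken bond by bond. For the bond that breaks, the optimised structures have N1-H1 at 1.02 Å at the reactant end of the path and N1-H1 at 1.18 Å at the transition state. On this length, the forecast of 1.19 Å for N1-H1 came out 0.01 Å too long, which counts as a hit. The hydrogen's new partner is N8, and the saddle point has N8-H1 at 1.46 Å, against N8-H1 at 1.02 Å at the product end of the path. The blind forecast of 1.40 Å for N8-H1 at the transition state came out 0.06 Å too short, which counts as a hit. The contact between the two nitrogens appears as N9-N1 at 1.93 Å and ends as N9-N1 at 1.39 Å at the product end of the path.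

Before any energy can be read its convention has to be fixed: the level is ωB97M-V/def2-TZVP//B3LYP-D3(BJ)/def2-SVP in the gas phase and the energies are given in electronic energy, unless something else is named; a barrier is counted from the separated molecules. A decomposition is available at the level of the geometry, where the 14.0 kcal/mol of electronic energy to distort partner A, the 14.0 kcal/mol of electronic energy to distort partner B and the electronic interaction energy of -19.4 kcal/mol between them add up to the barrier of 8.6 kcal/mol in electronic energy above the separated molecules at B3LYP-D3(BJ)/def2-SVP in the gas phase. The dependence on the functional can be stated with the geometries kept fixed: keeping the structures of the saddle point and of the minima on both sides as B3LYP-D3(BJ)/def2-SVP gave them, the barrier in electronic energy above the separated molecules in the gas phase is 8.6 kcal/mol at B3LYP-D3(BJ)/def2-SVP, 13.0 kcal/mol at M06-2X/def2-TZVP and 13.2 kcal/mol at ωB97M-V/def2-TZVP. Regarding the height of the barrier, the blind forecast of 24.0 kcal/mol for the barrier in electronic energy above the separated molecules at ωB97M-V/def2-TZVP//B3LYP-D3(BJ)/def2-SVP in the gas phase came out 10.8 kcal/mol too high.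

What remains is the question of how far the bonds have come at the saddle point. For this, the bond orders are of Wiberg's kind, in the IAO basis and the charges are IAO charges, at B3LYP-D3(BJ)/def2-SVP. Charge has moved between the molecules, since partner B has given up 0.28 e of charge at the transition state. On the atoms this appears as -0.40 e on N1 at the reactant end of the path and -0.19 e on N1 at the transition state. The acceptor of the hydrogen carries -0.18 e on N8 at the reactant end of the path and -0.33 e on N8 at the transition state. In bond orders the saddle point has N9-N1 with a bond order of 0.50, N8-H1 with a bond order of 0.34 and N1-H1 with a bond order of 0.57. Expressed as progress, N9-N1 stands at 47% of its change in bond order, N8-H1 stands at 35% of its change in bond order, and N1-H1 stands at 36% of its change in bond order. The mean is also available: on average the three forming and breaking bonds stand at 39% of their change in bond order. As for the position along the path, the blind forecast that the transition state would be central does not hold: this is an early transition state.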